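`COC[N:6]=[N+:1]=[N-:9].C[C:5](C)=[CH:8][N+](=O)[O-]>>COC[N:6]1[N:1]=[N:9][C:5](C)(C)[C@H:8]1[N+](=O)[O-]`

`CC[N:6]=[N+:1]=[N-:9].C[C:5](C)=[CH:8][N+](=O)[O-]>>CC[N:6]1[N:1]=[N:9][C:5](C)(C)[C@@H:8]1[N+](=O)[O-]`

The two reactions drawn here belong to one class: read from left to right, each is a 1,3-dipolar cycloaddition of an azide to an alkene.

The single change between the two structures is the group on N6: a methoxymethyl group in the methoxymethyl member, an ethyl group in the ethyl member. In both, the group is attached to N6 through a methylene carbon. Beyond that carbon, the methoxymethyl member has an oxygen carrying a methyl group, and the ethyl member has a methyl group. Each member starts from an organic azide, an unbranched chain of three nitrogens, N6, N1 and N9, with a formal plus charge on N1 and a formal minus charge on N9. The alkene partner is the same molecule in both: C5 carries two methyl groups, C8 carries one hydrogen and a nitro group, and a double bond joins them. N6-C8 forms and N9-C5 forms, and no bond breaks outright. N6-N1 drops to a single bond, and C8-C5 drops to a single bond. The changed group therefore sits directly on an atom that gains a bond. The products are five-membered rings of N6, N1, N9, C5 and C8, with a double bond between N1 and N9, two methyl groups on C5 and the nitro group on C8.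

No lower barrier is named where the two lie within 1.0 kcal/mol; for either member a barrier is the height above the separated molecules; one set of geometries, from the gas phase, serves both media; the kind of energy and the level stay the same throughout: electronic energy, at B3LYP-D3(BJ)/def2-SVP. In the gas phase the barrier is 15.1 kcal/mol for the methoxymethyl member and 13.0 kcal/mol for the ethyl member: the ethyl member has the lower one, by 2.1 kcal/mol. In a conductor-like polarizable continuum model of acetonitrile the calculation gives 17.5 kcal/mol for the methoxymethyl member and 16.6 kcal/mol for the ethyl member; with 0.9 kcal/mol between the two, the barriers are too close to call. The change from the gas phase to the conductor-like model of acetonitrile moves the methoxymethyl member's barrier by +2.4 kcal/mol and the ethyl member's by +3.6 kcal/mol; the gap, the ethyl member's barrier less the methoxymethyl member's, goes from -2.1 kcal/mol to -0.9 kcal/mol: a move of 1.2 kcal/mol. Taking the counted pairs of the class together, 490 pairs of 505 reactions, the median size of a barrier's move is 1.4 kcal/mol, that of a gap's move 0.5 kcal/mol; 1.1 kcal/mol or less holds for eight of ten gaps; where the gap is called in the gas phase, in 278 pairs, the order holds in the conductor-like model of acetonitrile in 228, turns in none and is too close to call in 50; the count holds this pair too. For a further pair of this class, what the gap is in the gas phase serves as the estimate in the conductor-like model of acetonitrile, and 1.1 kcal/mol is what eight of ten keep within; a single barrier is another matter: its median move, 1.4 kcal/mol, is at least twice the gap's, 0.5 kcal/mol; these numbers leave aside how near the continuum model comes to the truth. Here the gap moves by 1.2 kcal/mol and so lies beyond the 1.1 kcal/mol that eight of ten keep; the ethyl member has the lower barrier in the gas phase; in the conductor-like model of acetonitrile the two are too close to call.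

How often such an estimate holds was counted on some computed cases of the class; for further cases it may hold less often.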